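`Clc1ccccc1[C:1]#[N+:5][O-:6].C[C:9]#[C:7]C=O`

Question: for the step below, how high is the barrier at each of four levels of theory, when all of them use the geometries of one optimisation?

Answer: begin at the reacting atoms as drawn. C1 is the carbon of the nitrile oxide unit. It carries a benzene ring with a chlorine on the ring carbon next to the point of attachment, and it is triply bonded to N5, which carries O6. N5 bears the formal positive charge and O6 the formal negative charge. In the other partner, C7 and C9 are joined by a triple bond. C9 bears a methyl group and C7 bears an aldehyde group. The reaction as drawn is `Clc1ccccc1[C:1]#[N+:5][O-:6].C[C:9]#[C:7]C=O>>C[c:9]1[o:6][n:5][c:1](-c2ccccc2Cl)[c:7]1C=O`. Two bonds form: C1-C7 and O6-C9. C7 is joined to C1 and C9 to O6, so a ring closes. C1, N5, O6, C9 and C7 make up the five-membered ring of the product, with the chlorinated benzene ring on C1, the aldehyde group on C7 and the methyl group on C9.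

The step drawn here, read from left to right, is a 1,3-dipolar cycloaddition of a nitrile oxide to an alkyne.

The saddle point of this step and the minima on both sides were optimised at B3LYP-D3(BJ)/def2-SVP, the geometry's own level. At the saddle point the reacting atoms form a ring of five atoms. Every other level used here is a single point on those geometries. Three questions are open. What does going from the geometry's own level to each other level do to the barrier? What barrier stands at each level? What reaction energy stands at each level?

What follows is electronic energy at B3LYP-D3(BJ)/def2-SVP in the gas phase, with each barrier counted from the separated molecules, wherever nothing else is named.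

The three other levels are taken in an order that their names suggest. The opening one has another functional and another basis set. The one after it has another functional again and keeps the basis set of the geometry's own level. The third pairs the functional of the one before it with a new basis set.

In the calculation, from B3LYP-D3(BJ)/def2-SVP to M06-2X/6-31G(d)//B3LYP-D3(BJ)/def2-SVP the barrier, counted from the separated molecules, rises by 3.1 kcal/mol; both barriers are in electronic energy in the gas phase. As computed, from B3LYP-D3(BJ)/def2-SVP to ωB97X-D/def2-SVP//B3LYP-D3(BJ)/def2-SVP the barrier, counted from the separated molecules, rises by 3.9 kcal/mol; both barriers are in electronic energy in the gas phase. The calculation also has it that from B3LYP-D3(BJ)/def2-SVP to ωB97X-D/def2-TZVP//B3LYP-D3(BJ)/def2-SVP the barrier, counted from the separated molecules, rises by 6.9 kcal/mol; both barriers are in electronic energy in the gas phase.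

Now the barriers themselves, in the same order of levels, with the geometry's own level at the head. The calculation says that, with the saddle point and the minima on both sides kept as optimised at B3LYP-D3(BJ)/def2-SVP, the barrier in electronic energy above the separated molecules in the gas phase comes to 7.8 kcal/mol at B3LYP-D3(BJ)/def2-SVP, 10.9 kcal/mol at M06-2X/6-31G(d), 11.7 kcal/mol at ωB97X-D/def2-SVP and 14.7 kcal/mol at ωB97X-D/def2-TZVP.

The two sides of the reaction remain, taken in the same order of levels.

The calculation finds a -84.3 kcal/mol reaction energy between the separate, relaxed molecules of the two sides, in electronic energy at B3LYP-D3(BJ)/def2-SVP in the gas phase. Next in the order stands a -91.6 kcal/mol reaction energy between the separate, relaxed molecules of the two sides, in electronic energy at M06-2X/6-31G(d)//B3LYP-D3(BJ)/def2-SVP in the gas phase. Then comes a -90.8 kcal/mol reaction energy between the separate, relaxed molecules of the two sides, in electronic energy at ωB97X-D/def2-SVP//B3LYP-D3(BJ)/def2-SVP in the gas phase. The series closes with a -84.3 kcal/mol reaction energy between the separate, relaxed molecules of the two sides, in electronic energy at ωB97X-D/def2-TZVP//B3LYP-D3(BJ)/def2-SVP in the gas phase.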